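`[CH2:6]=[N+:1]=[N-:5].C/[CH:8]=[CH:4]/C`

What happens to the reaction of `[CH2:6]=[N+:1]=[N-:5]` with a carbon-carbon double bond when the group on C8 is phenylthio in place of methyl?

Let us begin with the ring of atoms in which the bonds change. At the transition state five atoms form it: C6, N1 and N5 from `[CH2:6]=[N+:1]=[N-:5]`, and C8 and C4 from the double bond of the partner. In the methyl member that partner is `C/[CH:8]=[CH:4]/C`, and in the phenylthio member it is `C/[CH:4]=[CH:8]/Sc1ccccc1`. Two bonds form, C6-C8 and N5-C4. C8-C4 drops to a single bond, and C6-N1 drops to a single bond. The products are `C[C@H]1CN=N[C@@H]1C` and `C[C@H]1N=NC[C@@H]1Sc1ccccc1`, each a ring of five atoms with a nitrogen-nitrogen double bond.

Now look at where the change sits. C4 carries a methyl group in both members. C8 carries a methyl group in one and a phenylthio group in the other. The varied group stands directly on an atom that gains a bond: C8, one end of the new bond C6-C8.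

A few questions are open. How high is the barrier in each member? How far has each new bond come at the transition state? What charge does C8 hold there?

Take the barrier. Energies are given in electronic energy at ωB97M-V/def2-TZVP//B3LYP-D3(BJ)/def2-SVP in the gas phase, unless something else is named, and a barrier is counted from the separated molecules. The calculation finds that from the methyl member to the phenylthio member the barrier in electronic energy above the separated molecules at ωB97M-V/def2-TZVP//B3LYP-D3(BJ)/def2-SVP in the gas phase goes down by 2.3 kcal/mol, from 19.0 kcal/mol to 16.7 kcal/mol.

Next, each transition state in turn. The charges are IAO charges and the bond orders are of Wiberg's kind, in the IAO basis, at B3LYP-D3(BJ)/def2-SVP. The group stands on C8. The bond to ask about now is C6-C8, and then N5-C4, which closes at C4. How far has each come, and what charge sits on C6 and N5? The computed structures show that the two members are about the same in the share of its change in bond order that C6-C8 has made, the share of its change in bond order that N5-C4 has made, the charge on C6 and the charge on N5, all at the transition state. At the transition state of the phenylthio member, C6-C8 and N5-C4 are about equally far along. And where on the path do these structures stand? The transition state is early in both members.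

Now the atom that carries the change. What charge does C8 hold at the transition state? The charge on C8 at the transition state of the methyl member, -0.14 e, is more positive than that at the transition state of the phenylthio member, -0.27 e. C4, the other carbon of the old double bond, has a charge of -0.15 e on C4 at the transition state of the methyl member, beside a charge of -0.13 e on C4 at the transition state of the phenylthio member.

Where does the step end? Both members end in their ring products, and in the calculation the reaction energy in electronic energy between the separate, relaxed molecules of the two sides at ωB97M-V/def2-TZVP//B3LYP-D3(BJ)/def2-SVP in the gas phase for the methyl member, -38.8 kcal/mol, and that for the phenylthio member, -37.9 kcal/mol, are about the same.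

One comparison of the two barriers remains in the calculation: the barrier in electronic energy above the separated molecules at B3LYP-D3(BJ)/def2-SVP in the gas phase for the methyl member, 15.4 kcal/mol, is higher than that for the phenylthio member, 13.3 kcal/mol.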